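`[H]/[N:3]=[C:4](C)/[C:7](C)=[CH:8]/O.C[CH3:9]`

Student: In this reaction between an imine with an enol end and plain ethane, which bonds change, in what order, and how high is the climb?

Tutor: Begin with the ring of atoms in which the bonds change. Going round it, you meet H9, N3, C4, C7, C8 and C9, so the reacting atoms form a ring of six atoms at the transition state. The two starting molecules are `[H]/[N:3]=[C:4](C)/[C:7](C)=[CH:8]/O` and `C[CH3:9]`. In the imine, N3 is doubly bonded to C4, C4 is singly bonded to C7, and C7 is doubly bonded to C8, the carbon that carries the hydroxyl group. In ethane, C9 holds H9. The product is `C/[C:4]([NH2:3])=[C:7](\C)[CH:8](O)[CH2:9]C`.

Read the changes off these drawings. C8-C9 forms, and N3-H9 forms. C9-H9 breaks. Within the chain, C4-N3 drops to a single bond, C7-C4 rises to a double bond, and C8-C7 drops to a single bond. The hydrogen passes from carbon to nitrogen at one end of the chain, while the ethyl carbon attaches itself at the other end.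

That leaves several things open. Where do the atoms stand at a point near the start of the path, and what is the energy there? Do the loss of the hydrogen from C9 and its arrival at N3 go hand in hand? Where does the top of the path lie, and how high is it?

Two conventions are needed for the walk. On energies: barriers are counted from the complex of the two partners; unless something else is named they are given in electronic energy, in the gas phase, at B3LYP-D3(BJ)/def2-SVP. On bonding: charges are IAO charges and bond orders are Wiberg bond orders in the IAO basis.

Now look at the hydrogen between C9 and N3, and at the gap between C8 and C9. The calculation finds that at 25% of the stretch of the path in which the bonds change the electronic energy at B3LYP-D3(BJ)/def2-SVP in the gas phase is 27.6 kcal/mol above the complex of the two partners, with C8-C9 at 2.46 Å (bond order 0.07), N3-H9 at 1.57 Å (0.17), C9-H9 at 1.14 Å (0.76).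

What about the two bonds to H9? Here along the path C9-H9 and N3-H9 change together.

Next comes the question of the summit. In the computed path, the transition state comes at 39% of the stretch of the path in which the bonds change. At that summit the path has a barrier in electronic energy above the complex of the two partners at B3LYP-D3(BJ)/def2-SVP in the gas phase that comes to 42.0 kcal/mol. A single-point energy on the same geometry yields a barrier in electronic energy above the complex of the two partners at ωB97M-V/def2-TZVP//B3LYP-D3(BJ)/def2-SVP in the gas phase that comes to 47.9 kcal/mol.

Beyond the summit, keep your eye on the distance from C8 to C9, and on what remains between C9 and H9. Close to the product end of the path, at 98% of the stretch of the path in which the bonds change the electronic energy at B3LYP-D3(BJ)/def2-SVP in the gas phase is 11.2 kcal/mol above the complex of the two partners, with C8-C9 at 1.80 Å (bond order 0.88), N3-H9 at 1.01 Å (0.88), C9-H9 at 2.06 Å (0.02).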